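Which bonds have to be made and broken in `CC[N+:9](=[CH2:4])[O-:6].CC(=O)[C:2](C)=[CH2:5]>>CC[N:9]1[CH2:4][C@@:2](C)(C(C)=O)[CH2:5][O:6]1`? The step drawn here, read from left to right, is a 1,3-dipolar cycloaddition of a nitrone to an alkene.

Two bonds form, C4-C2 and O6-C5. The drawing breaks no bond outright: C4-N9 drops to a single bond, and C2-C5 drops to a single bond.

What are the two molecules? The nitrone has C4 double-bonded to N9, with a formal positive charge on N9 and a formal negative charge on O6. The alkene has its double bond between C2 and C5.

What sits at the reacting atoms? C4 and C5 are methylene ends, each carrying two hydrogens. N9 bears an ethyl group, and C2 bears a methyl group and an acetyl group.

What does the product look like? It is a ring with N9 and O6 as neighbours, and neither carries a formal charge. C2 is bonded to C4, C5, the methyl group and the acetyl group, and the drawing gives it a defined configuration.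

What shape does the transition state take? At the saddle point the reacting atoms form a ring of five atoms, and the shape is exo, with the acetyl group as reference, and s-trans.

Nothing was optimised in a solvent model: the gas-phase geometries are kept, and the energy in such a model is computed on them as they are; every barrier is taken from the separated molecules; every barrier here is an electronic energy at B3LYP-D3(BJ)/def2-SVP. This step's barrier stands at 6.2 kcal/mol in the gas phase and at 8.5 kcal/mol in a conductor-like polarizable continuum model of acetonitrile; the shift with the change of medium is +2.3 kcal/mol. Among the steps counted for the class, 489 in all, the median shift of the barrier is +3.0 kcal/mol; eight of ten lie between +1.6 kcal/mol and +4.4 kcal/mol; this step belongs to those counted and lies within that span. For a further step that belongs to this class, add 3.0 kcal/mol to its barrier in the gas phase to estimate the one in the conductor-like model of acetonitrile, in most cases within 1.4 kcal/mol, the span's greatest distance from the median; the margin speaks of the shift alone and leaves open whether the continuum model is right. Carried out on this step, the rule gives 6.2 kcal/mol plus 3.0 kcal/mol, that is 9.2 kcal/mol; computed in the conductor-like model of acetonitrile, the barrier is 8.5 kcal/mol, a distance of 0.7 kcal/mol, inside the margin; without the 3.0 kcal/mol of the rule the gap is 2.3 kcal/mol.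

How often such an estimate holds was counted on some computed cases of the class; for further cases it may hold less often.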